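What does this step do to its labelled atoms, and what stands at each of them? On the ketene `CC(C)[CH:4]=[C:8]=O`, C4 carries an isopropyl group and a hydrogen, and its neighbour C8 carries the oxygen. On the alkene `C[C:1]1=[CH:7]C1`, C1 carries a methyl group and C7 a hydrogen, and a methylene group links C1 to C7 a second way. That molecule is a methylcyclopropene, with a ring of three carbons. The product side is `CC(C)[C@@H:4]1[C:8](=O)[C@@H:7]2C[C@:1]12C`. As drawn, from left to right, this step is a [2+2] cycloaddition of a ketene with an alkene to a cyclobutanone. On the product side, C4-C1 and C8-C7 are new bonds, and no bond breaks. C4-C8 drops to a single bond, and C7-C1 drops to a single bond. The product is a cyclobutanone in which the ring of four carbons shares one edge with a ring of three carbons. C7-C1 is that shared edge, and the methylene group bridges it. C1 has four carbon neighbours: the methyl carbon, the methylene carbon, C4 and C7. C4 and C7 each have three carbon neighbours and one hydrogen. The drawing specifies the configuration at C4, C7 and C1. The energies are electronic, in the gas phase; a reaction energy is the difference between the separate, relaxed molecules of the two sides; the two levels differ in how the energy is computed, not in the structures: the geometries are those of B3LYP-D3(BJ)/def2-SVP. For this step the calculation gives a reaction energy of -46.2 kcal/mol at B3LYP/def2-SVP and of -53.5 kcal/mol at B3LYP-D3(BJ)/def2-SVP, a shift of -7.3 kcal/mol. Within the class, over 85 counted steps, the median shift is -6.2 kcal/mol and eight of ten fall between -7.5 kcal/mol and -5.0 kcal/mol; among those counted, this step lies inside that span. With a further step of this class in hand, take 6.2 kcal/mol off its reaction energy at B3LYP/def2-SVP to estimate the one at B3LYP-D3(BJ)/def2-SVP, allowing 1.3 kcal/mol (how far that span reaches from its median); such a margin covers the move from one level to the other and says nothing of the error left at the second. On this step: -46.2 kcal/mol less 6.2 kcal/mol gives -52.4 kcal/mol; at B3LYP-D3(BJ)/def2-SVP the calculation gives -53.5 kcal/mol; the difference, 1.1 kcal/mol, is inside the margin.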